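`O=c1o[c:1](-c2ccccc2)[cH:9][cH:2][cH:3]1.OC[C:7]#[CH:6]>>O=C1O[C@@:1]2(c3ccccc3)[CH:9]=[CH:2][C@@H:3]1[C:7](CO)=[CH:6]2`

`O=c1o[c:1](-c2ccccc2)[cH:9][cH:2][cH:3]1.CS[C:7]#[CH:6]>>CS[C:7]1=[CH:6][C@@:1]2(c3ccccc3)OC(=O)[C@@H:3]1[CH:2]=[CH:9]2`

The two reactions shown share their class: either one, taken from left to right as drawn, is a Diels-Alder reaction of a 2-pyrone with an alkyne.

Same in both: the pyrone on the left, with its phenyl group on C1 and the ring carbons C1, C9, C2 and C3, plus a terminal alkyne whose end carbon C6 carries hydrogen and whose other carbon C7 carries a substituent. The hydroxymethyl member's alkyne has a hydroxymethyl group on C7, bound through its methylene carbon. The methylthio member's alkyne has a methylthio group on C7, bound through sulfur. Each right-hand side is a single bridged bicyclic molecule.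

Bond bookkeeping, once for both: two bonds form, C3-C7 and C1-C6, and no bond breaks as drawn. C7-C6 is a triple bond on the left and a double bond on the right. C2-C9 gains double-bond character, and C3-C2 and C9-C1 are single bonds on the right. Note for later: three two-atom bridges join C1 and C3 on the right, namely ring oxygen with carbonyl carbon, C9 with C2, and C6 with C7.

The one thing swapped between the members is the group on C7: hydroxymethyl in one, methylthio in the other. On both sides it stands directly on an atom whose bonds change. On the left that atom is the substituted alkyne carbon; on the right it is the alkene carbon holding the new bond to C3, with C6 as its double-bond partner.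

One definition serves both members: right-hand side less left-hand side, taken between the separate, relaxed molecules of the two sides; what is compared throughout is the electronic reaction energy in the gas phase; structures are not part of the comparison: reactants and products are those optimised at B3LYP-D3(BJ)/def2-SVP for both levels; lower means more negative or less positive, and a lower member is named only where the two differ by more than 1.0 kcal/mol.

At B3LYP-D3(BJ)/def2-SVP the reaction energy of the hydroxymethyl member is -34.3 kcal/mol and that of the methylthio member -32.8 kcal/mol; the two differ by 1.5 kcal/mol, with the hydroxymethyl member the lower.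

The reaction energies at ωB97M-V/def2-TZVP are -38.2 kcal/mol (the hydroxymethyl member) and -36.6 kcal/mol (the methylthio member): a difference of 1.6 kcal/mol, and the hydroxymethyl member lies lower.

On paper, the methylthio member's reaction forwards and the hydroxymethyl member's backwards add up to an exchange, whose energy is the methylthio member's reaction energy less the hydroxymethyl member's.

From B3LYP-D3(BJ)/def2-SVP to ωB97M-V/def2-TZVP, -3.9 kcal/mol is the shift of the hydroxymethyl member's reaction energy and -3.8 kcal/mol that of the methylthio member's: the difference goes from +1.5 kcal/mol to +1.6 kcal/mol, a change of 0.1 kcal/mol.

For 533 pairs from 315 reactions of the class, one reaction energy shifts by 1.9 kcal/mol and a pair's difference by 0.4 kcal/mol (median sizes); in eight pairs out of ten the difference changes by 0.9 kcal/mol at most; for the 414 pairs that can be ranked at B3LYP-D3(BJ)/def2-SVP, the ranking at ωB97M-V/def2-TZVP is the same in 391, reversed in none and too close to call in 23; this pair is part of that count.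

Given a further pair from this class, no correction is applied: the difference at B3LYP-D3(BJ)/def2-SVP is taken over at ωB97M-V/def2-TZVP, and eight times out of ten that misses by 0.9 kcal/mol or less; the ranking is kept in 391 of 414 ranked pairs; for a single reaction energy the median shift is 1.9 kcal/mol, two times the difference's 0.4 kcal/mol or more; whether either level is right in itself, these counts do not say.

In this pair the difference changes by 0.1 kcal/mol, within the rule's 0.9 kcal/mol; the ranking is the same both times: the hydroxymethyl member lies lower at B3LYP-D3(BJ)/def2-SVP and at ωB97M-V/def2-TZVP.

How often such an estimate holds was counted on some computed cases of the class; for further cases it may hold less often.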